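Which bonds does the step `c1ccc([C:2]([CH:10]=[C:1]=[O:6])=[O:3])cc1.C[C:9]#[C:4]C>>C[c:9]1[o:3][c:2](-c2ccccc2)[cH:10][c:1](=[O:6])[c:4]1C` make and change, and what stands at the reacting atoms on each side?

The step drawn here, read from left to right, is a [4+2] cycloaddition of an alpha-oxoketene with an alkyne to a 4H-pyran-4-one.

Two bonds have to be made: O3-C9 and C1-C4. No bond breaks outright; the other changes are changes of bond order between atoms already joined. The left side holds two molecules. One is `c1ccc([C:2]([CH:10]=[C:1]=[O:6])=[O:3])cc1`, an open chain in which a phenyl group sits on C2, C2 is double-bonded to O3 and single-bonded to C10, and C10 bears one hydrogen. C10 is double-bonded to C1, and C1 is double-bonded to O6; C10, C1 and O6 are the ketene unit of this molecule. The other is `C[C:9]#[C:4]C`, an alkyne whose two carbons, C9 and C4, are joined by a triple bond. The right side holds one molecule, `C[c:9]1[o:3][c:2](-c2ccccc2)[cH:10][c:1](=[O:6])[c:4]1C`, with a six-membered ring that runs O3, C2, C10, C1, C4, C9 and closes back on O3. O3-C2 drops to a single bond, and O3 is now the ring oxygen between C2 and C9. C2-C10 rises to a double bond. C10-C1 drops to a single bond. C9-C4, a triple bond on the left, is a double bond on the right. In the ring, C1 is the carbonyl carbon, with O6 as its oxygen. Among the atoms that take up the new bonds, C9 and C4 each carry a methyl group, C1 carries O6 and C10, and O3 is bonded to C2 alone.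

Reaction energies are differences between the separate, relaxed molecules of the two sides; the two levels differ in how the energy is computed, not in the structures: the geometries are those of B3LYP-D3(BJ)/def2-SVP; all energies are electronic energies in the gas phase. For this step the calculation gives a reaction energy of -53.7 kcal/mol at B3LYP/def2-SVP and of -61.3 kcal/mol at B3LYP-D3(BJ)/def2-SVP; the shift is -7.6 kcal/mol. In this class, with 277 steps counted, shifts run from -7.2 kcal/mol to -4.8 kcal/mol in eight cases of ten, with a median of -6.0 kcal/mol; among those counted, this step lies under that span. Given a further step of the class, take 6.0 kcal/mol off its reaction energy at B3LYP/def2-SVP to estimate the one at B3LYP-D3(BJ)/def2-SVP, give or take 1.2 kcal/mol, as far as that span reaches from the median; the margin is on the shift between the two levels alone, not on how accurate either level is. For this step the rule yields -53.7 kcal/mol less 6.0 kcal/mol, that is -59.7 kcal/mol; the value computed at B3LYP-D3(BJ)/def2-SVP is -61.3 kcal/mol, a gap of 1.6 kcal/mol, outside the margin.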